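Which bonds change in the step `c1c(ccc2[nH]cc(c(=O)c21)C(N(C)C)=O)S(=O)(=O)[N:3](C)[CH3:4].C1(=O)c2ccccc2C(=O)[N:1]1[O:9]>>CN(C(c1c[nH]c2c(cc(cc2)S([N:3](C)[CH2:4])(=O)=O)c1=O)=O)C.[N:1]1([OH:9])C(=O)c2c(cccc2)C1=O`, how do the reacting atoms look at its transition state, and how high is its barrier?

H4-O9 has to form and C4-H4 has to break. The drawing shows a hydrogen atom transfer to the phthalimide N-oxyl radical.

On the substrate, C4 is the carbon of one of the two methyl groups on N3, and H4 is one of the three hydrogens on C4. N3 also carries the sulfonyl group, and the sulfur of that group is bonded to a carbon of the fused ring system. On the phthalimide oxyl, O9 has one bond, to N1, and bears the unpaired electron. N1 stands between two carbonyl groups. In the products, C4 is a methylene carbon with an unpaired electron, and O9 carries the former H4.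

Two questions are open from the drawing. How long are H4-O9 and C4-H4 in the transition structure? And what lengths do the neighbouring bonds N3-C4 and N1-O9 take on either side of it?

The computed distances around H4 are C4-H4 at 1.09 Å at the path's start, lengths of 1.27 Å for H4-O9 and 1.31 Å for C4-H4 in the transition structure and H4-O9 at 0.98 Å at the product end. On the substrate side, the optimised structures have an N3-C4 separation of 1.46 Å at the reactant end of the path, N3-C4 at 1.40 Å in the transition state and N3-C4 at 1.38 Å in the path's last minimum. Around O9, the calculation shows N1-O9 of length 1.25 Å at the path's start, N1-O9 at 1.33 Å at the saddle point and N1-O9 at 1.37 Å at the product end of the path.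

How large is the barrier, and what reaction energy belongs to the step? For the energies, gas-phase electronic energy is meant, counted from the complex of the two partners. The neural network potential OrbMol v2 provided both geometries and energies. The potential mimics ωB97M-V/def2-TZVPD. Each electronic energy carries a correction from a small network taught on like steps at the potential's target DFT level. The hydrogen transfer has a barrier that comes to 25.9 kcal/mol. For the step as a whole, the computation shows a reaction energy that comes to 13.0 kcal/mol from the first minimum to the last, where the products lie together as one complex. The barrier starts from one conformer and arrangement of the partners, and a lower one may exist. The electronic energies hold no zero-point energy, while a hydrogen moves in this step.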